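Which bonds have to be made and broken in `C[C@H:1](c1cccc(Cl)c1)/[CH:5]=[CH:2]\[CH:4]=[CH2:3]>>C/[C:1](c1cccc(Cl)c1)=[CH:5]/[CH:2]=[CH:4]\[CH3:3]`? H1-C3 forms and H1-C1 breaks. These are the two bonds that appear or vanish as drawn.

As drawn, from left to right, this step is a [1,5]-sigmatropic hydrogen shift.

What is the reactant? It is an open-chain diene with a stereocentre at C1. C1 carries H1, a methyl group, a chlorophenyl ring with its chlorine meta to C1, and the chain atom C5. C5 is doubly bonded to C2, and this double bond is drawn cis. A single bond joins C2 to C4, and C4 is doubly bonded to C3.

What sits at the two carbons that exchange H1? C1 is the more substituted end of the chain, with the methyl group and the chlorophenyl ring beside H1. C3 is a methylene end, with two hydrogens and C4 as its only carbon neighbour. C5, C2 and C4 each bear one hydrogen.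

What happens along the carbon chain? C1-C5 rises to a double bond. C2-C4 rises to a double bond. C5-C2 drops to a single bond. C4-C3 drops to a single bond. The five carbons C1, C5, C2, C4 and C3 stay linked in the same sequence.

What is new in the product? It is again a diene. C1 is no longer a stereocentre: it bears the methyl group and the chlorophenyl ring, and the ring stands cis to C2 across C1-C5. The new double bond C2-C4 is drawn cis. C3 is now a methyl group, and H1 is one of its three hydrogens.

Barriers from the reactant at its lowest located minimum, in electronic energy, in the gas phase, on geometries optimised at B3LYP-D3(BJ)/def2-SVP. This step's barrier reads 37.8 kcal/mol at M06-2X/def2-TZVP and 37.9 kcal/mol at ωB97M-V/def2-TZVP, a move by +0.1 kcal/mol. Its class, 502 steps computed alike, has a median of +0.2 kcal/mol for that change, with eight of ten from -0.4 kcal/mol to +1.0 kcal/mol: this step lies inside that span. The class's median move, +0.2 kcal/mol, is small: what counts on a next step of this class computed alike is the allowance: the barrier at M06-2X/def2-TZVP with the median added came within 0.8 kcal/mol of the barrier at ωB97M-V/def2-TZVP in eight of ten or more of these steps. For this step too the sum came within the allowance: 38.0 kcal/mol, 0.1 kcal/mol from its barrier at ωB97M-V/def2-TZVP.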